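Which bonds change in this step, between which named atoms, and what does each reacting atom bear in the products?

In `C[S@@:7](=[O:4])[C@:1](C)(c1ccccc1)[CH3:8]>>C[S:7][OH:4].C[C:1](c1ccccc1)=[CH2:8]`, a methyl group and the oxygen O4 sit on the sulfur S7, and next to S7 stands the carbon C1, which bears a phenyl ring and two methyl groups.

As drawn, from left to right, this step is a sulfoxide syn elimination.

The left side is one neutral molecule, and its sole ring is the phenyl ring on C1. Its sulfur S7 has three neighbours: the methyl carbon, O4, drawn with a double bond, and C1. The carbon C1 has four neighbours and holds no hydrogen: S7, the phenyl ring, a methyl group that takes no part in the change, and the methyl carbon C8. That carbon C8 bears three hydrogens, and H8 is one of them. O4 bears no hydrogen on the left side.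

Five bonds change in this one step, and they link the five reacting atoms O4, S7, C1, C8 and H8. The bond C1-S7 breaks, and this parts the sulfur from the carbon skeleton. The bond H8-C8 breaks too. The bond H8-O4 forms. The bond C8-C1, single on the left side, rises to a double bond, and the bond S7-O4 drops from a double to a single bond. The phenyl ring and the methyl group on S7 are drawn unchanged on both sides, and neither takes part in the change.

The right side is two neutral molecules. In the sulfur product, S7 bears the methyl group and O4, now drawn with a single bond to sulfur, and O4 bears the former H8. In the alkene, C1 bears the phenyl ring, its methyl group and the new double bond to C8, a methylene end.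

Counted from the reactant at its lowest located minimum; in this class one molecule passes through the saddle point; all at B3LYP-D3(BJ)/def2-SVP, geometries and harmonic frequencies too, as an ideal gas at 298.15 K and 1 atm. Added here are the changes in zero-point energy and thermal enthalpy and the entropy term, which is minus the temperature times the change in entropy. 19.6 kcal/mol in electronic energy, 15.5 kcal/mol in free energy: a correction of -4.1 kcal/mol. By itself the entropy term is -0.4 kcal/mol: on one molecule's way to the saddle point, translation and nearly all rotation stay as they were. 66 reactions counted for the class: a median correction of -4.0 kcal/mol, four in five between -4.8 kcal/mol and -3.1 kcal/mol; here it lies inside that range. Taking 4.0 kcal/mol off the electronic barrier of each of these reactions gave the one in free energy to within 0.9 kcal/mol in at least four cases in five: the margin to keep. 19.6 kcal/mol less 4.0 kcal/mol leaves 15.6 kcal/mol; computed: 15.5 kcal/mol; the gap, 0.1 kcal/mol, lies inside the margin. This step's electronic barrier is better taken from ωB97M-V/def2-TZVP, which on the same geometries gives 34.3 kcal/mol.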